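Start where the forecaster started, with nothing but the structures in front of you: `CCOC(=O)[C:3]1=[C:4](C)[O:8][C:2](=[O:7])[C:9]1=[O:5]>>CCOC(=O)[C:3]([C:4](C)=[O:8])=[C:9]=[O:5].[C-:2]#[O+:7]`. As drawn, from left to right, this step is a loss of carbon monoxide from a furan-2,3-dione to an alpha-oxoketene. The forecaster thought at once of a single event at C2, with both ring bonds breaking in one concerted step.

What can you read off the drawing? The ring has five atoms. It runs from C2 through O8, C4, C3 and C9 back to C2. C2 carries O7 as its carbonyl oxygen, and C9 carries O5. C3 bears the ester group and C4 bears the methyl group. In the products, C2 and O7 have left as carbon monoxide, C9 is the central ketene carbon on C3, and C4 with O8 is an acetyl group. The two bonds that break are O8-C2 and C2-C9, and both sit on C2.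

How high should the climb be? The forecaster reasoned that two sigma bonds would have to go while the new multiple bonds developed only gradually. It expected that cost to set the height of the barrier.

And the two bonds at the transition state? The forecaster judged C2-C9 between its two carbonyl carbons to be the weaker link. It expected that bond to stretch further. It reasoned that the oxygen side would take on partial double character as carbon monoxide took shape, and it expected O8-C2 to stretch less. The forecaster pictured both bonds as extended and the ketene unit as still bent. It concluded that the transition state would sit midway along the path.

Now to the calculation. One convention comes first: energies are given in electronic energy at ωB97M-V/def2-TZVP//B3LYP-D3(BJ)/def2-SVP in the gas phase, unless something else is named, and a barrier is counted from the minimum at the reactant end of the path. How high is the climb, then? The calculation gives a barrier in electronic energy above the minimum at the reactant end of the path at ωB97M-V/def2-TZVP//B3LYP-D3(BJ)/def2-SVP in the gas phase that comes to 27.5 kcal/mol. The blind forecast of 28.0 kcal/mol for the barrier in electronic energy above the minimum at the reactant end of the path at ωB97M-V/def2-TZVP//B3LYP-D3(BJ)/def2-SVP in the gas phase came out 0.5 kcal/mol too high, which counts as a hit. The overall balance of the step comes to a 9.9 kcal/mol reaction energy in electronic energy between the minima at the two ends of the path at ωB97M-V/def2-TZVP//B3LYP-D3(BJ)/def2-SVP in the gas phase.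

What does the path look like? The path has a single stage. Its transition state carries a single imaginary frequency of 199i cm-1.

Take the bond to the ring oxygen. The path opens with O8-C2 at 1.40 Å at the reactant end of the path and arrives at O8-C2 at 2.09 Å at the transition state. The forecast of 1.75 Å for O8-C2 came out 0.34 Å too short. The carbon-carbon bond has its own pair of values, C2-C9 at 1.56 Å at the reactant end of the path and C2-C9 at 2.16 Å at the transition state. The forecast of 2.15 Å for C2-C9 came out 0.01 Å too short, which counts as a hit. But the guess that C2-C9 would stretch further does not hold: from the reactant end to the transition state, O8-C2 lengthens more. Now look at the motion across the top. O8-C2 makes up 37% of the stretching of the two breaking bonds in the imaginary mode, and C2-C9 makes up 63% of the stretching of the two breaking bonds in the imaginary mode.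

One more convention comes in here: the bond orders are of Wiberg's kind, in the IAO basis and the charges are IAO charges, at B3LYP-D3(BJ)/def2-SVP. What do the two ring bonds look like at the top? The bond order of O8-C2 at the transition state, 0.23, is smaller than that of C2-C9, 0.31. And the bonds that stay? The departing carbon monoxide unit shows a bond order of 2.40 for C2-O7 at the transition state. On the ketene side you find a bond order of 1.38 for C9-C3 and a bond order of 2.03 for C9-O5. The acetyl end has a bond order of 1.66 for O8-C4 beside a bond order of 1.12 for C3-C4.

Where does the charge sit? The departing carbon has 0.47 e on C2 at the reactant end of the path and 0.25 e on C2 at the transition state. The ketene carbon shows 0.30 e on C9 at the reactant end of the path and 0.46 e on C9 at the transition state. The ring oxygen has -0.30 e on O8 at the reactant end of the path and -0.39 e on O8 at the transition state.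

How far along is the step at the top? O8-C2 stands at 77% of its change in bond order, and C2-C9 stands at 65% of its change in bond order. On average the two breaking bonds stand at 71% of their change in bond order, and the calculation adds a synchronicity of 0.92 at the transition state. The blind forecast that the transition state would be central does not hold: the transition state is late.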